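`C[C:4](O)=[O:9].[H]/N=[CH:3]/[NH:1]C`

Let us begin with what the board shows. C4 carries a methyl group and a hydroxyl group and is double-bonded to O9. N1 carries a methyl group and a hydrogen and is joined to C3, and C3 bears one hydrogen and a double bond to a nitrogen with its own hydrogen. Here is the step as drawn: `C[C:4](O)=[O:9].[H]/N=[CH:3]/[NH:1]C>>[H]/N=[CH:3]/[O:9][C:4](C)(O)[NH:1]C`.

Two molecules go in and one comes out. N1-C4 forms, C3-O9 forms, N1-C3 breaks, and C4-O9 drops to a single bond. N1 keeps its hydrogen and its methyl group, and the hydroxyl group stays on C4. At the transition state C3, N1, C4 and O9 make a ring of four atoms.

The forecaster pictured the lone pair on N1 moving toward C4 at little cost. It expected N1-C4 to change before N1-C3. It reasoned that N1-C3 would be ready to break once N1 was partly bonded to C4, and that O9 would then swing onto C3. The forecaster reasoned that these motions would differ in kind, so it expected one transition state and a path in two stages. The first stage should be addition of N1 to C4, and the second should be cleavage of N1-C3 with closure of C3-O9. The forecaster thought N1-C4 and N1-C3 would both be well developed at the saddle, so it expected a central transition state. The forecaster argued that cleaving a strong carbon-nitrogen bond and disrupting the conjugation of both partners would be costly, so it expected a high barrier.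

Now we walk the path. What follows is electronic energy at B3LYP-D3(BJ)/def2-SVP in the gas phase wherever nothing else is named, with each barrier counted from the complex of the two partners. The bond orders are of Wiberg's kind, in the IAO basis. Our eyes go to N1, C4, C3 and O9. 1% into the stretch of the path in which the bonds change, the electronic energy at B3LYP-D3(BJ)/def2-SVP in the gas phase stands at 12.7 kcal/mol above the complex of the two partners; N1-C4 is 2.35 Å long (bond order 0.07), C3-O9 is 2.54 Å long (0.01), N1-C3 is 1.39 Å long (1.11).

Where does the transition state lie? The transition state comes at 60% of the stretch of the path in which the bonds change. The climb to this saddle comes out as a 57.3 kcal/mol barrier in electronic energy above the complex of the two partners at B3LYP-D3(BJ)/def2-SVP in the gas phase. Beside it stands a 53.6 kcal/mol barrier in electronic energy above the complex of the two partners at ωB97M-V/def2-TZVP//B3LYP-D3(BJ)/def2-SVP in the gas phase. The blind forecast of 38.0 kcal/mol for the barrier in electronic energy above the complex of the two partners at B3LYP-D3(BJ)/def2-SVP in the gas phase came out 19.3 kcal/mol too low. Concerning the place of the saddle, the blind forecast that the transition state would be central does not hold: judged by how far the bond changes have come, the transition state is late.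

Do the bonds change together or one after the other? N1-C4 reaches half of its change at 35% of the stretch of the path in which the bonds change, C3-O9 reaches half of its change at 57% of that stretch, and N1-C3 reaches half of its change at 61% of that stretch. Along the path C3-O9 lags behind N1-C4. On the sequence, the blind forecast that N1-C4 would change before N1-C3 along the path holds: along the path N1-C3 lags behind N1-C4. The forecast that the path would run in two stages does not hold: the path has a single stage.

We look again at N1, C4, C3 and O9: 60% into the stretch of the path in which the bonds change, the electronic energy at B3LYP-D3(BJ)/def2-SVP in the gas phase stands at 57.3 kcal/mol above the complex of the two partners; N1-C4 is 1.53 Å long (bond order 0.84), C3-O9 is 1.65 Å long (0.58), N1-C3 is 1.68 Å long (0.63).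

The point at 60% of that stretch is not the path's end: its energy stands 37.9 kcal/mol above the minimum at the product end of the path. The step comes with a 19.4 kcal/mol reaction energy in electronic energy between the minima at the two ends of the path at B3LYP-D3(BJ)/def2-SVP in the gas phase.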